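We begin at the link between a carbonyl carbon and an amide nitrogen, the bond that turns in both drawings. A neural network potential named OrbMol v2 produced the energies and coordinates.

Case A, `[NH:6]([c:4]1c2c(n(n1)C(C)C)ncnc2[NH2:5])[C:2](c1c2c(o[n:7]1)cccc2)=[O:1]`, has C2 holding O1 and N6, and its third partner is a carbon of a five-membered ring that contains N7 and an oxygen and is fused to a benzene ring. N6 carries H6 and C4, and C4 belongs to a five-membered ring fused to a six-membered ring with two nitrogens. That six-membered ring bears an amino group, and H5 is one of its hydrogens.

Case B, `c1cc(-[c:8]2nc3c(cc(Br)cn3[c:10]2[NH:12][C:13]([c:9]2ccc(cc2)F)=[O:14])Br)sc1`, has C13 holding O14 and N12, and its third partner is C9 of a benzene ring with a fluorine at the opposite corner. N12 carries H12 and C10, and C10 sits in a five-membered ring fused to a six-membered ring with two bromines. C8, bonded to C10, holds a thiophene ring.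

Each shows a rotation around the carbon-nitrogen bond of an N-aryl amide. The nitrogen in each drawing holds one hydrogen and one carbon of a five-membered ring within a fused pair. At the carbonyl the two part ways: case A offers a five-membered ring with N7 beside the point of attachment, and case B offers a benzene ring. The molecules differ in more than the groups beside the axis.

We draw the carbonyl as a fixed bar on the board and let the two groups on the nitrogen swing around it. We take case A first and track what sits beside the oxygen. C4 and H6 of case A trade places: C4 is on the side of O1 at the outset, H6 at the finish. C2-N6 of case A moves from 1.35 Å through 1.44 Å at the top to 1.37 Å. We mark two contacts to follow along the path. At the outset H6···N7 of case A is 2.3 Å, at the top 3.3 Å, at the finish 3.9 Å. The distance H5···O1 of case A goes from 1.9 Å at the outset to 5.0 Å at the top and to 4.1 Å at the finish. C4-N6 of case A turns as well on the way. Barriers count from the starting form, as gas-phase electronic energy. On that scale we read a barrier of 22.7 kcal/mol for case A. Each barrier comes from one starting conformer only. The step of case A ends 6.5 kcal/mol above its start.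

Now we turn to case B and ask the same questions of its carbonyl. The side of O14 of case B is held by H12 at the outset and by C10 at the finish. At the outset the torsion angle O14-C13-N12-H12 of case B is about 0°, at the top 52°, at the finish about 170°. The dihedral angle O14-C13-N12-C10 of case B is about 160° at the outset, -68° at the top and about 5° at the finish. At the top both groups on N12 of case B lean toward O14, one on each face of the carbonyl plane. C13-N12 of case B reads 1.46 Å at the top, against 1.39 Å at the outset and 1.38 Å at the finish. At the outset the angle sum at N12 of case B is 357°, at the top about 330°, at the finish 357°. C13-O14 of case B goes from 1.21 Å at the outset to 1.20 Å at the top and to 1.21 Å at the finish. Next we look outward to the rings on either end. The twist about N12-C10 (zero when flat) of case B goes from about 60° at the outset to about 80° at the top and to about 65° at the finish. A turn about C13-C9 of case B comes with the motion. At the outset C13-C9 of case B is 1.49 Å, at the top 1.48 Å, at the finish 1.49 Å. The energy profile gives a climb of 15.2 kcal/mol to the saddle point for case B. End minus start of case B comes to 0.5 kcal/mol, and the two count as level.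

OrbMol v2 mimics ωB97M-V with def2-TZVPD. Every figure on this board carries that pedigree. A single transition state was found per molecule, and more may exist. Which of the two turns at the lesser cost? Case B passes over a barrier 7.5 kcal/mol lower than that of case A.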